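The question is which bonds are new and which are gone in the step `CC(C)C[C:2]#[CH:4].C[B:7](Cl)[Cl:3]>>CC(C)C/[C:2](=[CH:4]/[Cl:3])[B:7](C)Cl`, and how its reaction energy is corrected.

The left side holds two molecules. One is a terminal alkyne with its triple bond between C2 and C4: C4 is the terminal carbon and bears one hydrogen, and C2 bears an isobutyl group through that group's methylene end. The other is methylboron dichloride, in which B7 bears a methyl group and two chlorine atoms, one of them Cl3. As drawn, from left to right, this step is a haloboration of an alkyne, boron and the halogen adding to one side over four centres.

The right side holds one molecule, an alkenylborane. Two bonds form and one breaks. C2-B7 is a new bond, joining boron to the alkyne carbon that bears the isobutyl group. C4-Cl3 is a new bond, and the terminal carbon now bears hydrogen and chlorine. B7-Cl3 breaks, and the boron of the product bears one chlorine atom in place of two. C2-C4 drops to a double bond. As drawn, the isobutyl group on C2 and Cl3 on C4 stand on opposite sides of that double bond.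

A single level serves throughout, B3LYP-D3(BJ)/def2-SVP in the gas phase, for geometries and harmonic frequencies too; the two reaction energies told here are taken between the separate, relaxed molecules of the two sides, as the product side's energy less the reactant side's; in this class two molecules become one. For this step the calculation gives a reaction energy of -16.8 kcal/mol in electronic energy and of -14.0 kcal/mol with zero-point energy: its correction is +2.8 kcal/mol. Every vibration keeps some energy even at absolute zero, its zero-point energy; one molecule made from two has more vibrations than the two had together. Over 22,029 computed steps of every class in which two molecules become one (up to 28 non-hydrogen atoms), the median correction is +4.5 kcal/mol, four in five from +3.4 kcal/mol to +5.6 kcal/mol; so a step of no known class is estimated by its electronic reaction energy plus 4.5 kcal/mol, with 1.1 kcal/mol as the margin. That margin comes from the classes counted, most of them cycloadditions, and holds less often outside them. Set apart as this class, 62 counted steps show a median correction of +2.7 kcal/mol, with +2.4 kcal/mol to +3.1 kcal/mol for four in five; this step lies inside that range. The class's rule gives a further step's reaction energy with zero-point energy as its electronic reaction energy plus 2.7 kcal/mol, give or take 0.4 kcal/mol (how far that range reaches from its median); a margin here is on the correction alone, not on the reaction energy's own accuracy. Here the rule by the count of molecules yields -12.3 kcal/mol and the calculation -14.0 kcal/mol: a gap of 1.7 kcal/mol, outside that rule's margin of 1.1 kcal/mol. Worked with the class's median, -16.8 kcal/mol plus 2.7 kcal/mol comes to -14.1 kcal/mol, 0.1 kcal/mol from the computed -14.0 kcal/mol, inside the class's margin of 0.4 kcal/mol; here the class's rule comes nearer.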